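Take the reaction as drawn: `CC/[N:3]=[CH:9]/[CH:4]=[CH:2]\[CH3:1]>>CC[NH:3]/[CH:9]=[CH:4]\[CH:2]=[CH2:1]`. The reacting nitrogen, N3, carries an ethyl group and is joined by a double bond to C9, which bears one hydrogen. C9 is linked to C4, and C4 is double-bonded to C2; each of these two carbons also bears one hydrogen. C2 carries the methyl carbon C1, and H1 is one of the three hydrogens on C1.

As drawn, from left to right, this step is a [1,5] sigmatropic shift of hydrogen from a methyl group, cis to the imine carbon and facing the lone pair of nitrogen, to the nitrogen of a 1-azadiene, giving a dienamine.

The bond H1-C1 breaks and the bond H1-N3 forms. Along the chain, C1-C2 rises to a double bond and C4-C9 rises to a double bond, while C2-C4 drops to a single bond and C9-N3 drops to a single bond. In the product `[CH2:1]=[CH:2]/[CH:4]=[CH:9]\[NH:3]CC`, N3 bears the former H1 and has single bonds alone, and C1 is a methylene end.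

In the steps of this class one molecule passes through the saddle point; either barrier is a height above the reactant at its lowest located minimum; energies, harmonic frequencies and geometries are from B3LYP-D3(BJ)/def2-SVP, the gas ideal, 1 atm, 298.15 K. Zero-point energy, thermal enthalpy and entropy all change on the way up; the first two changes, and minus the temperature times the third, make the electronic barrier a free energy of activation. The electronic barrier of this step, 26.1 kcal/mol, becomes 24.3 kcal/mol in free energy: the correction amounts to -1.8 kcal/mol. Among 193 steps of this class the correction runs from -2.2 kcal/mol to -1.2 kcal/mol in four cases of five, with -1.8 kcal/mol as its median; the step told here lies inside that range. Once 1.8 kcal/mol was taken off, the electronic barrier came within the margin, 0.6 kcal/mol, of the barrier in free energy in at least four of five counted steps; estimate a further step likewise. Here: 26.1 kcal/mol less 1.8 kcal/mol leaves 24.3 kcal/mol, against 24.3 kcal/mol computed: 0.0 kcal/mol apart, inside the margin.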